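`N#CC/[CH:4]=[CH:2]/[CH2:8][O:9][CH:7]=[CH2:5]>>N#CC[C@@H:4]([CH2:5][CH:7]=[O:9])[CH:2]=[CH2:8]`

`c1ccc(C/[CH:4]=[CH:2]/[CH2:8][O:9][CH:7]=[CH2:5])cc1>>c1ccc(C[C@H:4]([CH2:5][CH:7]=[O:9])[CH:2]=[CH2:8])cc1`

The pair shown is made of two reactions of a single class: from left to right as drawn, a Claisen-type [3,3]-sigmatropic rearrangement of an allyl vinyl or allyl aryl ether, sulfide or amine each time.

One change separates the two structures: the group on C4 is cyanomethyl in the cyanomethyl member and benzyl in the benzyl member. Left-hand side, in both: an open-chain ether. O9 links C7, the inner carbon of a vinyl unit ending in C5, to the allylic carbon C8; C8 is bonded to C2, and C2 is double-bonded to C4. Right-hand side, in both: an open-chain aldehyde with a terminal vinyl unit, C2 double-bonded to C8, and C4 now a saturated branch carbon joining C2, C5 and the group. The right-hand side has a bond the left-hand side lacks: C5-C4 forms. O9-C8 breaks. Among the bonds that stay, C7-O9 rises to a double bond, giving the aldehyde carbonyl, and C8-C2 rises to a double bond; C5-C7 drops to a single bond and C2-C4 drops to a single bond. The varied group sits directly on C4, an atom whose bonds change, on both sides of each reaction. It is attached through a methylene carbon, which carries the cyano group in the cyanomethyl member and the phenyl ring in the benzyl member, so these two end groups stand one atom removed from C4.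

Two reaction energies within 1.0 kcal/mol of each other are too close to call; otherwise the more negative one is named as the lower; only the level changes; the reaction energies stay electronic and in the gas phase; right-hand side less left-hand side, taken between the reactant and the product, each at its lowest located minimum: that is either member's reaction energy; reactants and products keep the structures optimised at B3LYP-D3(BJ)/def2-SVP, at whichever level their energy is computed.

Taken at B3LYP/def2-SVP, the reaction energy is -14.6 kcal/mol in the cyanomethyl member's case and -12.0 kcal/mol in the benzyl member's: a difference of 2.6 kcal/mol, and the cyanomethyl member lies lower.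

At B3LYP-D3(BJ)/def2-SVP the cyanomethyl member shows a reaction energy of -17.5 kcal/mol, the benzyl member one of -16.3 kcal/mol: a difference of 1.2 kcal/mol, and the cyanomethyl member lies lower.

Run the benzyl member's reaction forwards and the cyanomethyl member's backwards, on paper: the energy of that exchange is the benzyl member's reaction energy less the cyanomethyl member's.

As the level changes, the cyanomethyl member's reaction energy shifts by -2.9 kcal/mol, the benzyl member's by -4.3 kcal/mol; the difference reads +2.6 kcal/mol at B3LYP/def2-SVP and +1.2 kcal/mol at B3LYP-D3(BJ)/def2-SVP and so changes by 1.4 kcal/mol.

The count for this class covers 1,479 pairs built from 1,517 reactions: the median shift of a reaction energy is 1.5 kcal/mol in size, the median change of a difference 0.7 kcal/mol; eight in ten differences change by 1.5 kcal/mol or less; a lower member is named at B3LYP/def2-SVP in 1,088 pairs; at B3LYP-D3(BJ)/def2-SVP that member stays lower in 931, gives way in 5, and the call is too close in 152; that count includes this pair.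

For a pair of the class that was not counted, the difference at B3LYP/def2-SVP serves as the estimate at B3LYP-D3(BJ)/def2-SVP, to within 1.5 kcal/mol eight times out of ten; in 931 of the 1,088 ranked pairs the lower member stays the same; the 0.7 kcal/mol of a difference compares with 1.5 kcal/mol for a reaction energy on its own: at least double; the 1.5 kcal/mol reflects how the differences scatter, not how accurate either level is.

In this pair the difference changes by 1.4 kcal/mol, within the rule's 1.5 kcal/mol; at B3LYP/def2-SVP as at B3LYP-D3(BJ)/def2-SVP, the lower reaction energy belongs to the cyanomethyl member.

How often such an estimate holds was counted on some computed cases of the class; for further cases it may hold less often.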